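`CO[C@H:3]1[CH:1]=[C:5](C[Si](C)(C)C)[C:6]1=O>>CO/[CH:3]=[CH:1]\[C:5](C[Si](C)(C)C)=[C:6]=O`

`CO[C@H:3]1[CH:1]=[C:5](C=O)[C:6]1=O>>CO/[CH:3]=[CH:1]\[C:5](C=O)=[C:6]=O`

Taken from left to right as drawn, the one reaction is an electrocyclic ring opening of a cyclobutenone to a vinylketene and so is the other.

One group on C5 is changed: the (trimethylsilyl)methyl member carries a (trimethylsilyl)methyl group there, the formyl member a formyl group. On the left-hand side of each reaction stands a cyclobutenone, a four-membered carbon ring. In that ring C1 and C5 share the double bond, C6 is the ketone carbon, and C3 bears the methoxy group. On the right-hand side stands an open chain, a vinylketene, with the methoxy group on C3 at one end and the ketene oxygen on C6 at the other. The same bonds change in both members. C6-C3 breaks, and the ring is gone. C1-C3 rises to a double bond, C6-C5 rises to a double bond, and C5-C1 drops to a single bond. The changed group stands on C5 on both sides, directly on an atom whose bonds change: C5 is one end of C5-C1 and of C6-C5. C6, one end of the broken bond C6-C3, is next to C5. In the formyl member, the atom attached to C5 is the carbonyl carbon of the formyl group. In the (trimethylsilyl)methyl member, it is a methylene carbon, which bears the silicon with its three methyl groups.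

Two reaction energies within 1.0 kcal/mol of each other are too close to call; otherwise the more negative one is named as the lower; the same structures, those optimised at B3LYP-D3(BJ)/def2-SVP, are used at both levels; a reaction energy is, for both members, the difference between the reactant and the product, each at its lowest located minimum, left-hand side subtracted from right-hand side; the reaction energies compared are electronic ones, for the gas phase. The reaction energies at B3LYP/def2-SVP are -1.2 kcal/mol (the (trimethylsilyl)methyl member) and -19.5 kcal/mol (the formyl member); the two differ by 18.3 kcal/mol, with the formyl member the lower. At B3LYP-D3(BJ)/def2-SVP, -1.3 kcal/mol is computed as the reaction energy of the (trimethylsilyl)methyl member, -19.8 kcal/mol as that of the formyl member: the formyl member is lower in reaction energy by 18.5 kcal/mol. Subtracting the (trimethylsilyl)methyl member's reaction energy from the formyl member's gives the energy of a formal exchange: the formyl member's reaction forwards, the (trimethylsilyl)methyl member's backwards. As the level changes, the (trimethylsilyl)methyl member's reaction energy shifts by -0.1 kcal/mol, the formyl member's by -0.3 kcal/mol; the difference was -18.3 kcal/mol and becomes -18.5 kcal/mol: a change of 0.2 kcal/mol. In this class, where 350 pairs of 307 reactions are counted, this change of level shifts a reaction energy by 0.6 kcal/mol and the difference within a pair by 0.4 kcal/mol, median sizes; in eight pairs out of ten the difference changes by at most 0.8 kcal/mol; of 253 pairs with a lower member at B3LYP/def2-SVP, that member is still the lower at B3LYP-D3(BJ)/def2-SVP in 238, the other one in none, and the call is too close in 15; this pair was itself counted. If a further pair from the class is to be judged, the difference at B3LYP-D3(BJ)/def2-SVP can be put equal to the one at B3LYP/def2-SVP, a rule that is off by 0.8 kcal/mol or less eight times out of ten; the lower member stays the lower in 238 of 253 pairs that can be ranked; for a single reaction energy the median shift is 0.6 kcal/mol, above the difference's 0.4 kcal/mol yet under two times that; the counts compare one setting with the other and give no verdict on either level. Carried over unchanged, this pair's difference would be off by 0.2 kcal/mol, within the 0.8 kcal/mol allowed; the ranking is the same both times: the formyl member lies lower at B3LYP/def2-SVP and at B3LYP-D3(BJ)/def2-SVP.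

How often such an estimate holds was counted on some computed cases of the class; for further cases it may hold less often.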